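`C[C:7](C)=[N+:5]=[N-:8].COC(OC)[C:4]#[CH:6]`

Two methyl groups sit on the diazo carbon C7, a dimethyl acetal group sits on the alkyne carbon C4, and C6 bears only a hydrogen: `C[C:7](C)=[N+:5]=[N-:8].COC(OC)[C:4]#[CH:6]>>COC(OC)[C:4]1=[CH:6][N:8]=[N:5][C:7]1(C)C`. The new bonds are C7-C4 and N8-C6, and the product holds a ring of five atoms. The step drawn here, read from left to right, is a 1,3-dipolar cycloaddition of a diazo compound to an alkyne.

What may one assume before any energy is known? The forecaster reasoned that the two methyl groups would make the dipole more nucleophilic at carbon. It thought the acetal group mildly electron-withdrawing. The forecaster judged that the alkyne was not strongly activated, so the interaction should be modest. It reasoned that the stiff geometry of an alkyne would add some reluctance. The forecaster expected a strongly exothermic step, with the energetic diazo group becoming a cyclic azo linkage.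

Those are claims to test, and a test needs a definition: what does the barrier mean here? Energies are given in electronic energy at ωB97M-V/def2-TZVP//B3LYP-D3(BJ)/def2-SVP in the gas phase and a barrier is counted from the separated molecules, unless something else is named. The saddle point stands at a barrier of 10.5 kcal/mol at ωB97M-V/def2-TZVP//B3LYP-D3(BJ)/def2-SVP in the gas phase, in electronic energy, above the separated molecules. The blind forecast of 13.0 kcal/mol for the barrier in electronic energy above the separated molecules at ωB97M-V/def2-TZVP//B3LYP-D3(BJ)/def2-SVP in the gas phase came out 2.5 kcal/mol too high.

Is bare electronic energy enough? Zero-point motion comes in next, and the calculation has a barrier of 11.7 kcal/mol at ωB97M-V/def2-TZVP//B3LYP-D3(BJ)/def2-SVP in the gas phase, in electronic energy with zero-point energy, above the separated molecules. Enthalpy brings a barrier of 11.0 kcal/mol at ωB97M-V/def2-TZVP//B3LYP-D3(BJ)/def2-SVP in the gas phase, in enthalpy, above the separated molecules. What of free energy? Here the calculation reaches a barrier of 24.5 kcal/mol at ωB97M-V/def2-TZVP//B3LYP-D3(BJ)/def2-SVP in the gas phase, in free energy (harmonic, 1 atm), above the separated molecules.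

Can the soft vibrations be trusted in that figure? The treatment of low modes after Grimme gives each vibration an entropy between that of a harmonic oscillator and that of a free rotor, closer to the rotor the softer the vibration, while zero-point energy and enthalpy stay harmonic. Treated so, the saddle point lies at a barrier of 25.1 kcal/mol at ωB97M-V/def2-TZVP//B3LYP-D3(BJ)/def2-SVP in the gas phase, in free energy (low modes after Grimme, 1 atm), above the separated molecules. And the standard state? A change of it brings a barrier of 22.6 kcal/mol at ωB97M-V/def2-TZVP//B3LYP-D3(BJ)/def2-SVP in the gas phase, in free energy (harmonic, 1 M), above the separated molecules. With the low modes treated as before, there is a barrier of 23.2 kcal/mol at ωB97M-V/def2-TZVP//B3LYP-D3(BJ)/def2-SVP in the gas phase, in free energy (low modes after Grimme, 1 M), above the separated molecules.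

So far every count has begun at the separated molecules. Is that the right zero? The two partners also form a complex. That second zero gives a barrier of 15.5 kcal/mol at ωB97M-V/def2-TZVP//B3LYP-D3(BJ)/def2-SVP in the gas phase, in electronic energy, above the complex of the two partners. Beside it stands a barrier of 19.6 kcal/mol at ωB97M-V/def2-TZVP//B3LYP-D3(BJ)/def2-SVP in the gas phase, in free energy (harmonic, 1 atm), above the complex of the two partners. How far apart do the two zeros lie? Counted from the complex of the two partners the barrier in electronic energy at B3LYP-D3(BJ)/def2-SVP in the gas phase is 6.9 kcal/mol higher than counted from the separated molecules. The depth of the complex is no sharp number here: in a double-zeta basis close partners borrow each other's basis functions, and that lowers both the complex and the transition state by a few kcal/mol against the separated molecules.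

Where does the step lead? The step has a reaction energy of -58.4 kcal/mol at ωB97M-V/def2-TZVP//B3LYP-D3(BJ)/def2-SVP in the gas phase, in electronic energy, between the minima at the two ends of the path. The calculation also has a reaction energy of -53.6 kcal/mol at B3LYP-D3(BJ)/def2-SVP in the gas phase, in electronic energy, between the minima at the two ends of the path. The two sides show a reaction energy of -63.4 kcal/mol at ωB97M-V/def2-TZVP//B3LYP-D3(BJ)/def2-SVP in the gas phase, in electronic energy, between the separate, relaxed molecules of the two sides. The blind forecast of -46.0 kcal/mol for the reaction energy in electronic energy between the separate, relaxed molecules of the two sides at ωB97M-V/def2-TZVP//B3LYP-D3(BJ)/def2-SVP in the gas phase came out 17.4 kcal/mol too high.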